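In `Br[C@@H:7]1[CH2:2][CH:5]=[N:9]1>>Br/[CH:7]=[N:9]/[CH:5]=[CH2:2]` one bond has to break, C2-C7, and no pair of atoms that stands apart on the left has to form a new bond. C2-C5 rises to a double bond, N9-C7 rises to a double bond, and C5-N9 drops to a single bond. Take nothing on trust and read the labels. On the left the ring holds four atoms. C7 is joined to C2 and to N9, C2 is joined to C5, and C5 is joined to N9 by the double bond. C7 carries the bromine and one hydrogen, C2 carries two hydrogens, and C5 carries one. On the right the atoms form an open chain in the order C7, N9, C5, C2, with the bromine still on C7. Count the hydrogens on each carbon again: C7 has one, C5 has one and C2 has two, so no hydrogen moves and nothing leaves.

The step drawn here, read from left to right, is a four-electron ring opening of a 1-azetine.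

The drawing names the bonds that change and says nothing on the path between the two structures. Two conventions have to be fixed before any number can be weighed. Throughout, energies are given in electronic energy at B3LYP-D3(BJ)/def2-SVP in the gas phase, unless something else is named, and a barrier is counted from the minimum at the reactant end of the path. For the bonds, the charges are IAO charges and the bond orders are of Wiberg's kind, in the IAO basis.

Does the path pause anywhere between its two ends? The path has a single stage. Where, then, does the transition state lie? The transition state lies at 43% of the stretch of the path in which the bonds change. Is that point nearer one end of the change than the other? Judged by how far the bond changes have come, the transition state is central.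

Now look hard at C2-C7 at that point: how much of the bond is left? At 43% of the stretch of the path in which the bonds change the electronic energy at B3LYP-D3(BJ)/def2-SVP in the gas phase is 29.4 kcal/mol above the minimum at the reactant end of the path, with C2-C7 at 2.08 Å (bond order 0.57). How high is the climb at this C2-C7 distance, and what does a second level make of it? The calculation gives a 29.4 kcal/mol barrier in electronic energy above the minimum at the reactant end of the path at B3LYP-D3(BJ)/def2-SVP in the gas phase, set beside a 32.8 kcal/mol barrier in electronic energy above the minimum at the reactant end of the path at ωB97M-V/def2-TZVP//B3LYP-D3(BJ)/def2-SVP in the gas phase.

Where does C2-C7 pass the middle of its change? C2-C7 reaches half of its change at 46% of the stretch of the path in which the bonds change. Follow C2-C7 on toward the open chain: what remains of that bond? At 95% of the stretch of the path in which the bonds change the electronic energy at B3LYP-D3(BJ)/def2-SVP in the gas phase is 9.5 kcal/mol above the minimum at the reactant end of the path, with C2-C7 at 2.49 Å (bond order 0.12).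

At 95% of that stretch the path is not yet at its end: the energy there lies 18.4 kcal/mol above the minimum at the product end of the path. From end to end the calculation finds a -8.9 kcal/mol reaction energy in electronic energy between the minima at the two ends of the path at B3LYP-D3(BJ)/def2-SVP in the gas phase.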